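`C=N[C:5](=[O:1])[CH:2](O)[CH3:3]`

C3-C5 and C2-O1 have to be made and C2-C3 has to be broken in `C=N[C:5](=[O:1])[CH:2](O)[CH3:3]>>C=N[C:5]1([CH3:3])[O:1][CH:2]1O`. The bonds that change in this step: a carbon-carbon bond forms, a carbon-oxygen bond forms, a carbon-carbon bond breaks and a carbon-oxygen double bond becomes a single bond; the members of its class, steps that start from one molecule, drawn from two public data sets and recomputed here, share this pattern. For the class it counts which bonds change and which of them share an atom, nothing else in the molecule; no member has more than 10 non-hydrogen atoms. The reactant is a neutral open chain, with no formal charge on any atom as drawn. At one end a methylene carbon stands double-bonded to a nitrogen, and that nitrogen is bonded to C5. C5 is a carbonyl carbon: it carries O1 as its doubly bonded oxygen and is also bonded to C2. C2 bears one hydrogen, a hydroxyl group and the methyl carbon C3. The reacting atoms are therefore two neighbouring carbons, C2 and C5, with the methyl group on the one and the carbonyl oxygen on the other. In this step C2-C3 breaks and C3-C5 forms, which carries the methyl group across to C5. C2-O1 forms, and C5-O1 drops to a single bond. At the saddle point the reacting atoms form a ring of four atoms. The product is an epoxide, with O1, C2 and C5 making up a new three-membered ring. In it C5 bears the methyl group and the nitrogen, and C2 bears the hydroxyl group and its hydrogen. On geometries from B3LYP-D3(BJ)/def2-SVP throughout: electronic energies in the gas phase, with barriers from the minimum at the reactant end of the path. -1.3 kcal/mol: by so much this step's barrier moves from B3LYP-D3(BJ)/def2-SVP, 74.0 kcal/mol, to ωB97M-V/def2-TZVP, 72.7 kcal/mol. Its class, 119 steps computed alike, has a median of -0.3 kcal/mol for that change, with eight of ten from -3.0 kcal/mol to +3.2 kcal/mol: this step lies inside that span. The class's median move is small, -0.3 kcal/mol, so it is the allowance that counts; take the barrier at B3LYP-D3(BJ)/def2-SVP of a next step computed alike and add the median of its class; the barrier at ωB97M-V/def2-TZVP should lie within 3.5 kcal/mol of that: eight of ten or more of the counted steps lay inside. This step's own barriers, 74.0 kcal/mol at B3LYP-D3(BJ)/def2-SVP and 72.7 kcal/mol at ωB97M-V/def2-TZVP, differ by 1.3 kcal/mol; adding the median gives 73.7 kcal/mol and leaves 1.0 kcal/mol: within the allowance. This step belongs to the 119 steps counted.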